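I begin with the step as drawn: `C[C@H:2]1[CH:9]=[C:1](c2c(F)c(F)c(F)c(F)c2F)[O:6]1>>C/[CH:2]=[CH:9]/[C:1](c1c(F)c(F)c(F)c(F)c1F)=[O:6]`. The bond O6-C2 breaks. O6-C1 rises to a double bond, and C9-C2 rises to a double bond. C1-C9 drops to a single bond. The reactant holds a four-membered ring of O6, C1, C9 and C2. The methyl group stands on C2 and the pentafluorophenyl group on C1, in the reactant and in the product alike. The step drawn here, read from left to right, is a four-electron ring opening of a 2H-oxete.

Now I fix where the structures come from. The saddle point and the minima on both sides were optimised at B3LYP-D3(BJ)/def2-SVP, and every other level here is a single point on those geometries. Three questions stand open. What does each other level do to the barrier? How high is the barrier at each level? What reaction energy does each level give? Energies are given in electronic energy at B3LYP-D3(BJ)/def2-SVP in the gas phase, unless something else is named, and a barrier is counted from the reactant at its lowest located minimum.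

I settle on one order of levels and keep to it. I take the shifts alone to begin with. Starting at the top of my list, in electronic energy in the gas phase, the change from B3LYP-D3(BJ)/def2-SVP to B3LYP/6-31G(d)//B3LYP-D3(BJ)/def2-SVP moves the barrier, counted from the reactant at its lowest located minimum, by 0.2 kcal/mol, which counts as about the same. I commit to that and go on to the next level: in electronic energy in the gas phase, the change from B3LYP-D3(BJ)/def2-SVP to B3LYP/def2-SVP//B3LYP-D3(BJ)/def2-SVP moves the barrier, counted from the reactant at its lowest located minimum, by 0.5 kcal/mol, which counts as about the same. My third level has the basis set of the geometry's own level, and here in electronic energy in the gas phase, the change from B3LYP-D3(BJ)/def2-SVP to PBE0-D3(BJ)/def2-SVP//B3LYP-D3(BJ)/def2-SVP raises the barrier, counted from the reactant at its lowest located minimum, by 3.5 kcal/mol. The fourth entry brings a new name, and in electronic energy in the gas phase, the change from B3LYP-D3(BJ)/def2-SVP to M06-2X/6-311+G(d,p)//B3LYP-D3(BJ)/def2-SVP raises the barrier, counted from the reactant at its lowest located minimum, by 5.1 kcal/mol. That name stays for my last entry, with a new basis set, where in electronic energy in the gas phase, the change from B3LYP-D3(BJ)/def2-SVP to M06-2X/def2-TZVP//B3LYP-D3(BJ)/def2-SVP raises the barrier, counted from the reactant at its lowest located minimum, by 5.5 kcal/mol.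

Now the barriers themselves, in that same order. I begin with the level of the optimisation, where the calculation gives the step a 23.5 kcal/mol barrier in electronic energy above the reactant at its lowest located minimum at B3LYP-D3(BJ)/def2-SVP in the gas phase. My first single point assigns it a 23.3 kcal/mol barrier in electronic energy above the reactant at its lowest located minimum at B3LYP/6-31G(d)//B3LYP-D3(BJ)/def2-SVP in the gas phase. The second entry on the list has a 24.0 kcal/mol barrier in electronic energy above the reactant at its lowest located minimum at B3LYP/def2-SVP//B3LYP-D3(BJ)/def2-SVP in the gas phase. For the third I write down a 27.0 kcal/mol barrier in electronic energy above the reactant at its lowest located minimum at PBE0-D3(BJ)/def2-SVP//B3LYP-D3(BJ)/def2-SVP in the gas phase. The fourth entry comes out with a 28.6 kcal/mol barrier in electronic energy above the reactant at its lowest located minimum at M06-2X/6-311+G(d,p)//B3LYP-D3(BJ)/def2-SVP in the gas phase. I close the list of barriers with a 29.0 kcal/mol barrier in electronic energy above the reactant at its lowest located minimum at M06-2X/def2-TZVP//B3LYP-D3(BJ)/def2-SVP in the gas phase.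

The last question remains, so I turn to the two ends of the step and walk the list once again. I start from a reaction energy of -24.8 kcal/mol in electronic energy between the separate, relaxed molecules of the two sides at B3LYP-D3(BJ)/def2-SVP in the gas phase. The first single point yields a reaction energy of -24.4 kcal/mol in electronic energy between the separate, relaxed molecules of the two sides at B3LYP/6-31G(d)//B3LYP-D3(BJ)/def2-SVP in the gas phase. Its neighbour on my list yields a reaction energy of -24.3 kcal/mol in electronic energy between the separate, relaxed molecules of the two sides at B3LYP/def2-SVP//B3LYP-D3(BJ)/def2-SVP in the gas phase. The third entry carries a reaction energy of -20.3 kcal/mol in electronic energy between the separate, relaxed molecules of the two sides at PBE0-D3(BJ)/def2-SVP//B3LYP-D3(BJ)/def2-SVP in the gas phase. The fourth carries a reaction energy of -21.9 kcal/mol in electronic energy between the separate, relaxed molecules of the two sides at M06-2X/6-311+G(d,p)//B3LYP-D3(BJ)/def2-SVP in the gas phase. My list ends with a reaction energy of -21.0 kcal/mol in electronic energy between the separate, relaxed molecules of the two sides at M06-2X/def2-TZVP//B3LYP-D3(BJ)/def2-SVP in the gas phase.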